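How do I read this step from its two sides, and what does the count of molecules on them tell me about it?

Start at the reacting atoms as they stand in the drawing, `CC(C)(C)C[C:2][Cl:7].C[SiH3:8]>>CC(C)(C)C[C@@H:2]([Cl:7])[SiH2:8]C`. C2 carries the chlorine Cl7 and stands one methylene away from a tert-butyl group; Si8 carries a methyl group, and H8 is one of its three hydrogens.

The step drawn here, read from left to right, is an insertion of a singlet carbene into the Si-H bond of a hydrosilane.

The left side holds two separate molecules. One is the carbene, in which C2 has two bonds to other atoms and bears no hydrogen. The other is methylsilane. The right side holds a single molecule, a silane whose silicon is joined to the former carbene carbon. Two bonds are new on this side: C2-Si8 forms, and C2-H8 forms. One bond is gone: Si8-H8 breaks. In the product C2 has four bonds and is drawn as a stereocentre with a defined configuration, and H8 stands on carbon.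

The class is one in which two molecules become one; each reaction energy is the difference between the separate, relaxed molecules of the two sides: what the product side has, less what the reactant side has; the geometries, the harmonic frequencies and the energies all come from one level, B3LYP-D3(BJ)/def2-SVP in the gas phase; each species counts as an ideal gas at 1 atm, 298.15 K. The electronic reaction energy of this step, -90.5 kcal/mol, becomes -73.4 kcal/mol in free energy: the correction amounts to +17.1 kcal/mol. +11.9 kcal/mol is the entropy term by itself: two freely moving molecules have become one, which trades translation and rotation for vibration; the rest of the correction, +5.2 kcal/mol, is zero-point energy and thermal enthalpy. Whatever the class, over 22,021 computed steps in which two molecules become one, the largest with 28 non-hydrogen atoms, the median correction is +18.1 kcal/mol, four in five from +16.1 kcal/mol to +19.7 kcal/mol; where no class is known, add 18.1 kcal/mol to the electronic reaction energy and keep a margin of 2.0 kcal/mol. The margin is too narrow for some kinds of joining, though, whose correction is only about 15 kcal/mol. Among 39 counted steps of this class the median correction is +16.8 kcal/mol; +15.1 kcal/mol to +18.3 kcal/mol holds four in five; this step's own correction lies inside that range. To estimate the reaction energy in free energy of a further step of this class, add 16.8 kcal/mol to its electronic reaction energy and allow 1.7 kcal/mol (how far that range reaches from its median); such a margin covers the correction alone and says nothing of how accurate either reaction energy is. For this step the coarser estimate is -72.4 kcal/mol, the computed value -73.4 kcal/mol: 1.0 kcal/mol away, inside the coarser rule's margin of 2.0 kcal/mol. With the class's median instead, -90.5 kcal/mol plus 16.8 kcal/mol makes -73.7 kcal/mol, 0.3 kcal/mol away from the computed -73.4 kcal/mol, inside the class's margin of 1.7 kcal/mol; of the two the class's rule lands nearer.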